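`CC(=O)O[C@:7]1(C)[CH2:8][CH:5]=[N:4]1>>CC(=O)O/[C:7](C)=[N:4]/[CH:5]=[CH2:8]`

`C[Si](C)(C)O[C@:7]1(C)[CH2:8][CH:5]=[N:4]1>>C[Si](C)(C)O/[C:7](C)=[N:4]/[CH:5]=[CH2:8]`

The pair shown is made of two reactions of a single class: from left to right as drawn, a four-electron ring opening of a 1-azetine each time.

Both reactions share one set of reacting atoms: N4, C5, C8 and C7. On the left-hand side of the acetoxy member and of the trimethylsiloxy member, these four atoms close a four-membered ring, with a double bond between C5 and N4 and with C8 as the methylene group between C5 and C7. On the right-hand side of each member, they form an open chain in the order C7, N4, C5, C8, and C8 is a methylene end. The ring bond C8-C7 breaks. C8-C5 rises to a double bond, and N4-C7 rises to a double bond. C5-N4 drops to a single bond. The one group that is changed is bound through its oxygen atom: an acetoxy group in the acetoxy member, a trimethylsiloxy group in the trimethylsiloxy member. On the left-hand side, this group sits on C7, an atom whose bonds change, and C7 is bonded to both N4 and C8 in the ring. On the right-hand side, the group sits on C7 as well, the carbon atom of the double bond to N4.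

The reaction energies compared come from the single level B3LYP-D3(BJ)/def2-SVP, for the gas phase; for both members the reaction energy is taken between the reactant and the product, each at its lowest located minimum, right-hand side less left-hand side; the structures of reactants and products were optimised once, at B3LYP-D3(BJ)/def2-SVP, and their harmonic frequencies come from that level too; two reaction energies within 1.0 kcal/mol of each other are too close to call; otherwise the more negative one is named as the lower; the conditions behind a free energy are an ideal gas at 1 atm for each molecule, and 298.15 K. For the reaction energy in electronic energy the calculation returns -10.4 kcal/mol for the acetoxy member and -19.3 kcal/mol for the trimethylsiloxy member, so that the trimethylsiloxy member lies 8.9 kcal/mol lower. The acetoxy member's reaction energy in free energy amounts to -13.3 kcal/mol, the trimethylsiloxy member's to -22.2 kcal/mol; the difference comes to 8.9 kcal/mol, and the lower value belongs to the trimethylsiloxy member. The difference, the trimethylsiloxy member's reaction energy less the acetoxy member's, is what a formal exchange would cost or give: the trimethylsiloxy member's reaction forwards together with the acetoxy member's backwards. The step from electronic energy to free energy changes the reaction energy of the acetoxy member by -2.9 kcal/mol and that of the trimethylsiloxy member by -2.9 kcal/mol: the difference stays at -8.9 kcal/mol, the same to the tenth. In this class, where 313 pairs of 264 reactions are counted, 0.4 kcal/mol is the median size of a difference's change, 1.5 kcal/mol that of a reaction energy's shift; in eight pairs out of ten the change is 1.0 kcal/mol or less; ranking is possible in electronic energy for 232 pairs: in free energy the ranking comes out the same in 198, opposite in none, too close to call in 34; this pair is part of that count. If a further pair from the class is to be judged, take the difference in free energy to be its value in electronic energy: within 1.0 kcal/mol of that value eight times out of ten; of the 232 ranked pairs the ranking survives in 198; one reaction energy alone shifts by 1.5 kcal/mol in the median, at least double the 0.4 kcal/mol of a difference; agreement between the two settings is counted; the accuracy of the harmonic treatment is a separate matter. In this pair the difference is the same to the tenth at both settings, within the rule's 1.0 kcal/mol; in electronic energy as in free energy, the lower reaction energy belongs to the trimethylsiloxy member.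

How often such an estimate holds was counted on some computed cases of the class; for further cases it may hold less often.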